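`O=[c:7]1[o:8][c:4](-c2ccncc2)[n:6][s:1]1`

On C4 of the five-membered ring of `O=[c:7]1[o:8][c:4](-c2ccncc2)[n:6][s:1]1` sits a pyridine ring, joined through the ring carbon opposite its nitrogen, and on C7 sits an exocyclic carbonyl oxygen. The ring runs from S1 to N6, C4, O8 and C7 and closes back to S1, with S1 bonded to N6 and C7, and O8 bonded to C4 and C7. C4 is the ring carbon that carries the pyridine ring, with N6 and O8 as its ring neighbours. C7 is the carbonyl carbon, with S1 and O8 as its ring neighbours. Apart from the pyridine ring and the carbonyl oxygen, the ring carries no further group. The reaction as drawn is `O=[c:7]1[o:8][c:4](-c2ccncc2)[n:6][s:1]1>>O=[C:7]=[O:8].c1cc([C:4]#[N+:6][S-:1])ccn1`. The step drawn here, read from left to right, is a loss of carbon dioxide from a 1,3,4-oxathiazol-2-one to a nitrile sulfide.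

Two ring bonds break, C4-O8 and S1-C7, and the ring is cut into two fragments. One fragment holds C7, O8 and the carbonyl oxygen, and it leaves as `O=[C:7]=[O:8]`, carbon dioxide. In this fragment C7-O8 rises to a double bond, and C7 ends with two double bonds to oxygen. The carbonyl oxygen stays on C7 and is the second oxygen of carbon dioxide. The other fragment holds C4, N6 and S1, with the pyridine ring still on C4, and it is `[S-:1][N+:6]#[C:4]c1ccncc1`. Here C4-N6 rises to a triple bond. C4 ends with two neighbours, N6 and the pyridine ring, and S1 ends with one neighbour, N6. As drawn, the nitrile sulfide has a formal positive charge on N6 and a formal negative charge on S1, while the reactant carries no formal charges. The bond between the ring nitrogen and the sulfur appears on both sides of the arrow, and so does the bond from C4 to the pyridine ring. The pyridine ring passes through the step as drawn with its own nitrogen unlabelled. The step has one reactant and two products.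

How far a bond has come means the share that it has made of its change in Wiberg bond order between the path's two ends; energies are electronic, at B3LYP-D3(BJ)/def2-SVP, in the gas phase, counted from the minimum at the reactant end of the path. The barrier comes to 34.8 kcal/mol, the reaction energy to +8.7 kcal/mol. The saddle point has C4-O8 at 2.02 Å (bond order 0.28) and S1-C7 at 2.24 Å (bond order 0.49). The 44 steps of its class, computed alike, have a median of 62% for how far the two breaking bonds have come at the saddle point, and eight of ten lie between 61% and 63%; here it is 63% on the mean: this step lies at the upper edge of that span. Halved at the median of their reaction energies, +8.6 kcal/mol, these steps show a median of 62% at the saddle points of the less uphill half and of 62% in the other half: in this class the two halves do not part clearly; this step is of the more uphill half. Beside two other classes computed alike, from the most downhill on, each with its median reaction energy and the median of how far the bonds have come at its saddle points: an intramolecular Diels-Alder reaction, 166 steps: -36.3 kcal/mol, 35%; a 4 pi electrocyclic ring closure of a pentadienyl cation, 43 steps: -19.5 kcal/mol, 29%; this step's class, 44 steps: +8.6 kcal/mol, 62%. Over the steps of this step's class the bond in C4-O8's place is the further along at the saddle point in 100 of every 100, the one in S1-C7's place in 0; in 0 the two are level or no call can be made; in this step C4-O8 is the further along. On the same geometries the more reliable ωB97M-V/def2-TZVP gives this step a barrier of 43.1 kcal/mol. For steps of this kind ωB97M-V/def2-TZVP puts the reaction energy about 9 kcal/mol higher than B3LYP-D3(BJ)/def2-SVP does, which would make it about +18 kcal/mol for this step. At ωB97M-V/def2-TZVP the median reaction energy for this step's class would be about +18 kcal/mol in place of +8.6 kcal/mol.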